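`c1ccc([C:7]#[N+:2][CH2-:8])cc1.c1cc([C:3]#[CH:1])ccn1>>c1ccc([C:7]2=[N:2][CH2:8][C:3](c3ccncc3)=[CH:1]2)cc1`

`[CH:7]#[N+:2][CH2-:8].c1cc([C:3]#[CH:1])ccn1>>c1cc([C:3]2=[CH:1][CH:7]=[N:2][CH2:8]2)ccn1`

The pair shown is made of two reactions of a single class: each time, from left to right as drawn, a 1,3-dipolar cycloaddition of a nitrile ylide to an alkyne.

One group on C7 separates the two reactions: a phenyl ring in the phenyl member, a hydrogen atom in the hydrogen member. Two molecules stand on the left-hand side of each reaction. One is the nitrile ylide, in which C7 is triple-bonded to N2 and N2 is bonded to the methylene carbon C8; N2 has a formal plus charge and C8 a formal minus charge. The other is an alkyne with a hydrogen on its end carbon C1 and a pyridine ring on its inner carbon C3, joined through the ring carbon opposite the ring nitrogen. One neutral molecule stands on the right-hand side, with a five-membered ring of C7, N2, C8, C3 and C1. Two bonds are new there: C7-C1 and C8-C3. No link between two atoms is gone altogether. C1-C3 is a triple bond on the left and a double bond on the right, the triple bond between C7 and N2 has become a double bond, and the formal charges are gone. On the left-hand side the changed group is on C7, an atom of the new bond C7-C1. On the right-hand side it is on that same atom, now a ring carbon bonded to N2 and C1.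

Which member has the lower, that is the more negative, reaction energy is said only for differences above 1.0 kcal/mol; the four reaction energies are electronic energies, computed at B3LYP-D3(BJ)/def2-SVP; a reaction energy is, for both members, the difference between the separate, relaxed molecules of the two sides, left-hand side subtracted from right-hand side; the same structures, those optimised in the gas phase, are used in both media. In the gas phase the reaction energy of the phenyl member is -94.9 kcal/mol and that of the hydrogen member -93.9 kcal/mol; the two differ by 1.0 kcal/mol: too close to call. Taken in a conductor-like polarizable continuum model of toluene, the reaction energy is -94.8 kcal/mol in the phenyl member's case and -93.7 kcal/mol in the hydrogen member's, so that the phenyl member lies 1.1 kcal/mol lower. Run the hydrogen member's reaction forwards and the phenyl member's backwards, on paper: the energy of that exchange is the hydrogen member's reaction energy less the phenyl member's. Putting the conductor-like model of toluene in place of the gas phase shifts the phenyl member's reaction energy by +0.1 kcal/mol and the hydrogen member's by +0.2 kcal/mol; the difference was +1.0 kcal/mol and becomes +1.1 kcal/mol: a change of 0.1 kcal/mol. For 330 counted pairs from 305 reactions of the class, signs aside, the median is 0.6 kcal/mol for a reaction energy's shift and 0.2 kcal/mol for a difference's change, and 0.3 kcal/mol bounds the change in eight pairs out of ten; of 193 pairs with a lower member in the gas phase, that member is still the lower in the conductor-like model of toluene in 183, the other one in none, and the call is too close in 10; the pairs counted for the class include this pair. For a pair of the class that was not counted, the difference in the gas phase serves as the estimate in the conductor-like model of toluene, to within 0.3 kcal/mol eight times out of ten; in 183 of the 193 ranked pairs the lower member stays the same; one reaction energy alone shifts by 0.6 kcal/mol in the median, at least double the 0.2 kcal/mol of a difference; the 0.3 kcal/mol reflects how the differences scatter, not how accurate the continuum model is. In this pair the difference changes by 0.1 kcal/mol, within the rule's 0.3 kcal/mol; the call is too close in the gas phase; in the conductor-like model of toluene the lower reaction energy belongs to the phenyl member.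

How often such an estimate holds was counted on some computed cases of the class; for further cases it may hold less often.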